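The forecaster could see the structures, the bonds that change, the level and the medium. It could see no number of the calculation.

What is the step? Drawn with its labels, it is `c1coc([C:2](=[O:1])/[CH:9]=[CH:6]\[O:7][SiH3:5])c1>>c1coc(/[C:2]([O:1][SiH3:5])=[CH:9]/[CH:6]=[O:7])c1`.

As drawn, from left to right, this step is a 1,5-shift of a silyl group between the two oxygens of a silyl enol ether of a 1,3-dicarbonyl compound.

Which atoms are involved? On the left, O1 is the carbonyl oxygen on C2, and C2 bears the furan ring. C2 is joined through C9 to C6, and C6 carries O7, which bears the silyl group. On the right, Si5 is bonded to O1, and C6-O7 is the carbonyl of an aldehyde. O1-Si5 forms and O7-Si5 breaks. C2-C9 and C6-O7 each rise to a double bond, while O1-C2 and C9-C6 each drop to a single bond.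

What should the transition state look like? The forecaster pictured silicon between the two oxygens with an expanded valence. It reasoned that both oxygen-silicon contacts would be partial at once. The forecaster argued that the furan ring would stabilise both sides about equally, and it concluded that the transition state would be central.

How long should the two oxygen-silicon bonds be at that point? Both should be stretched beyond a normal single bond and should stay short of breaking. The forecaster expected the breaking bond to be slightly shorter than the forming one because the ketone oxygen would be a poorer partner at the start of the shift.

How high should the barrier be? The forecaster reasoned that a bare silyl group would cost little in bringing the two oxygens close around silicon. It assumed that the conjugated bridge would already hold them in a favourable cis arrangement. The penalties on the barrier should therefore be small.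

What kind of path does the calculation find? It locates a transition state with a single imaginary frequency of 248i cm-1, and the path runs in one stage.

How long are the oxygen-silicon bonds? The breaking bond begins with O7-Si5 measuring 1.72 Å at the reactant end of the path. Next comes O7-Si5 measuring 1.90 Å at the transition state. The forecast of 1.92 Å for O7-Si5 came out 0.02 Å too long, which counts as a hit. The forming bond ends with O1-Si5 measuring 1.72 Å at the product end of the path. Against that stands O1-Si5 measuring 1.91 Å at the transition state. The forecast of 1.98 Å for O1-Si5 came out 0.07 Å too long, which counts as a hit. O1-Si5 at the transition state, 1.91 Å, and O7-Si5, 1.90 Å, are about the same.

The next question needs a definition: by bond order is meant the Wiberg bond order in the IAO basis, by charge the IAO charge, at B3LYP-D3(BJ)/def2-SVP. How far have the bonds come? The two contacts to silicon show an O1-Si5 bond order of 0.47 at the transition state and an O7-Si5 bond order of 0.47. The bridge carries a C2-C9 bond order of 1.30 and a C9-C6 bond order of 1.42. The two carbon-oxygen bonds carry a C6-O7 bond order of 1.40 and an O1-C2 bond order of 1.35. O1-Si5 stands at 60% of its change in bond order, and O7-Si5 stands at 40% of its change in bond order. On average the two forming and breaking bonds stand at 50% of their change in bond order. The blind forecast that the transition state would be central holds: this is a central transition state.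

Where does the charge stand on the three atoms of the shift? The calculation assigns -0.52 e on O7 at the reactant end of the path and -0.46 e on O7 at the transition state. The other oxygen has -0.46 e on O1 at the reactant end of the path and -0.48 e on O1 at the transition state. Silicon has 0.87 e on Si5 at the reactant end of the path and 0.85 e on Si5 at the transition state.

How high is the climb? Barriers are counted from the reactant at its lowest located minimum; unless something else is named they are given in electronic energy, in the gas phase, at ωB97M-V/def2-TZVP//B3LYP-D3(BJ)/def2-SVP. The two sides are separated by a 1.0 kcal/mol reaction energy in electronic energy between the separate, relaxed molecules of the two sides at ωB97M-V/def2-TZVP//B3LYP-D3(BJ)/def2-SVP in the gas phase. For the climb itself the calculation gives a 4.6 kcal/mol barrier in electronic energy above the reactant at its lowest located minimum at ωB97M-V/def2-TZVP//B3LYP-D3(BJ)/def2-SVP in the gas phase. The blind forecast of 18.0 kcal/mol for the barrier in electronic energy above the reactant at its lowest located minimum at ωB97M-V/def2-TZVP//B3LYP-D3(BJ)/def2-SVP in the gas phase came out 13.4 kcal/mol too high.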